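`C/[C:2]([CH3:4])=[C:5](\C)[N-:3][N+:7]#[C:9]c1cccc(C#N)c1`

Two drawn bonds define this step: H4-C4 has to break and H4-C9 has to form, in `C/[C:2]([CH3:4])=[C:5](\C)[N-:3][N+:7]#[C:9]c1cccc(C#N)c1>>C[C:2](=[CH2:4])/[C:5](C)=[N:3]\[N:7]=[CH:9]\c1cccc(C#N)c1`.

As drawn, from left to right, this step is a [1,6] shift of hydrogen from a methyl group, cis to the dipole on the far carbon of the vinyl group, to the nitrile carbon of an N-vinyl nitrile imine, giving an azine.

This shift is one of two rival steps of this nitrile imine, and this calculation does not show it to beat the other, ring closure to a 4H-pyrazole.

The structures show what surrounds the moving hydrogen. In the reactant, C4 is a methyl carbon on C2, and C2 is doubly bonded to C5. C5 carries N3, N3 is joined to N7, and N7 is triply bonded to C9, which bears the aryl ring with its cyano group. N3 carries the negative formal charge and N7 the positive one. In the product these formal charges are gone, C4-C2 rises to a double bond, C2-C5 drops to a single bond and C5-N3 rises to a double bond, while N7-C9 is drawn double.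

How high is the saddle point that carries H4 across? And when a barrier is quoted for this one saddle point, which quantity does the figure refer to, and how far does the figure depend on that choice?

For a start, what follows is electronic energy at ωB97M-V/def2-TZVP on geometries from B3LYP-D3(BJ)/def2-SVP in the gas phase, with each barrier counted from the minimum at the reactant end of the path, wherever nothing else is named. The computed saddle point stands at a barrier of 21.2 kcal/mol at ωB97M-V/def2-TZVP//B3LYP-D3(BJ)/def2-SVP in the gas phase, in electronic energy, above the minimum at the reactant end of the path.

The saddle point stays the same from here on; what changes is the quantity counted for it. Zero-point energy is the next term, with a barrier of 18.4 kcal/mol at ωB97M-V/def2-TZVP//B3LYP-D3(BJ)/def2-SVP in the gas phase, in electronic energy with zero-point energy, above the minimum at the reactant end of the path. Enthalpy brings a barrier of 17.6 kcal/mol at ωB97M-V/def2-TZVP//B3LYP-D3(BJ)/def2-SVP in the gas phase, in enthalpy, above the minimum at the reactant end of the path. The step to free energy comes next, and the calculation has a barrier of 20.4 kcal/mol at ωB97M-V/def2-TZVP//B3LYP-D3(BJ)/def2-SVP in the gas phase, in free energy (harmonic, 1 atm), above the minimum at the reactant end of the path.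

The treatment of low modes after Grimme gives each vibration an entropy between that of a harmonic oscillator and that of a free rotor, closer to the rotor the softer the vibration, while zero-point energy and enthalpy stay harmonic. This treatment yields a barrier of 19.6 kcal/mol at ωB97M-V/def2-TZVP//B3LYP-D3(BJ)/def2-SVP in the gas phase, in free energy (low modes after Grimme, 1 atm), above the minimum at the reactant end of the path.

The standard state is the remaining term. The harmonic treatment then has a barrier of 20.4 kcal/mol at ωB97M-V/def2-TZVP//B3LYP-D3(BJ)/def2-SVP in the gas phase, in free energy (harmonic, 1 M), above the minimum at the reactant end of the path. The treatment after Grimme has a barrier of 19.6 kcal/mol at ωB97M-V/def2-TZVP//B3LYP-D3(BJ)/def2-SVP in the gas phase, in free energy (low modes after Grimme, 1 M), above the minimum at the reactant end of the path.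

Past the saddle point lies the azine. The step has a -32.4 kcal/mol reaction energy at ωB97M-V/def2-TZVP//B3LYP-D3(BJ)/def2-SVP in the gas phase, in electronic energy, between the minima at the two ends of the path. The same two minima show a -26.2 kcal/mol reaction energy at B3LYP-D3(BJ)/def2-SVP in the gas phase, in electronic energy, between the minima at the two ends of the path.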